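`C[N:8]1[C:5](=[O:4])[C:1](=O)[C:2](Cl)=[C:7]1c1c(F)c(F)c(F)c(F)c1F>>C/[N:8]=[C:7](\c1c(F)c(F)c(F)c(F)c1F)[C:2](Cl)=[C:1]=O.[C-:5]#[O+:4]`

`C[N:8]1[C:5](=[O:4])[C:1](=O)[C:2](Cl)=[C:7]1c1ccc([N+](=O)[O-])cc1>>C/[N:8]=[C:7](\c1ccc([N+](=O)[O-])cc1)[C:2](Cl)=[C:1]=O.[C-:5]#[O+:4]`

Each of the two reactions drawn here, read from left to right, is a loss of carbon monoxide from a pyrrole-2,3-dione to an imidoylketene.

The pentafluorophenyl member and the 4-nitrophenyl member share the same ring atoms, all ring substituents save one, and the same bond changes. Each reactant is built on a five-membered ring holding one nitrogen atom and four carbon atoms. Going round that ring, N8 carries a methyl group and is bonded to C5, a carbonyl carbon bearing O4. C5 is bonded to C1, a second carbonyl carbon, and C1 is bonded to C2, which carries chlorine. C2 is joined by a double bond to C7, and C7 is bonded in turn to N8. Two bonds break in each reaction, N8-C5 and C5-C1, and none forms between atoms that were unbonded. With C5 gone, the ring is open. N8-C7 rises to a double bond, C2-C7 drops to a single bond, C1-C2 rises to a double bond, and C5-O4 rises to a triple bond. The one group that differs stands on C7: a pentafluorophenyl group in the one member, a 4-nitrophenyl group in the other. C7 is in neither of the bonds that break, and it stands next to N8, which loses C5. The products are carbon monoxide, made up of C5 and O4, and an open-chain imidoylketene, in which N8 keeps its methyl group, C2 keeps its chlorine, and C1 is the ketene carbon with its oxygen.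

The two barriers have the same kind of zero: the reactant at its lowest located minimum; at 1.0 kcal/mol or less a gap counts as too close to call; electronic energy and the gas phase apply to every barrier here; the energies at both levels rest on the geometries optimised at B3LYP-D3(BJ)/def2-SVP.

The barriers at B3LYP/def2-SVP are 49.0 kcal/mol for the pentafluorophenyl member and 50.2 kcal/mol for the 4-nitrophenyl member: the pentafluorophenyl member has the lower barrier, by 1.2 kcal/mol.

At B3LYP-D3(BJ)/def2-SVP the calculation gives 48.2 kcal/mol for the pentafluorophenyl member and 49.7 kcal/mol for the 4-nitrophenyl member; the gap is 1.5 kcal/mol, and the lower barrier is the pentafluorophenyl member's.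

Going from B3LYP/def2-SVP to B3LYP-D3(BJ)/def2-SVP, the barrier of the pentafluorophenyl member moves by -0.8 kcal/mol, that of the 4-nitrophenyl member by -0.5 kcal/mol; taken as the 4-nitrophenyl member's barrier less the pentafluorophenyl member's, the gap is +1.2 kcal/mol at B3LYP/def2-SVP and +1.5 kcal/mol at B3LYP-D3(BJ)/def2-SVP, a move of 0.3 kcal/mol.

For the 202 pairs counted in this class, which 139 reactions make up, 0.6 kcal/mol is the median size of a barrier's move and 0.2 kcal/mol that of a gap's; eight of ten gaps move by 0.3 kcal/mol or less; the order that is called at B3LYP/def2-SVP, in 143 pairs, stands at B3LYP-D3(BJ)/def2-SVP in 136, is turned round in none and is too close to call in 7; this pair is one of those counted.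

For a further pair of this class, the gap at B3LYP-D3(BJ)/def2-SVP is estimated as the gap at B3LYP/def2-SVP, plus or minus 0.3 kcal/mol in eight cases of ten; the barriers themselves move at least twice as far: 0.6 kcal/mol in the median against 0.2 kcal/mol; these numbers leave aside how near either level comes to the truth.

Worked on this pair: a move of 0.3 kcal/mol, within the allowance of 0.3 kcal/mol; and the order stands: the lower barrier is the pentafluorophenyl member's at B3LYP/def2-SVP and at B3LYP-D3(BJ)/def2-SVP.

How often such an estimate holds was counted on some computed cases of the class; for further cases it may hold less often.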